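I read the drawing before anything else. The dipole is `C/[N+:4]([CH2-:9])=[CH:8]/C`, the same in both members. N4 stands in the middle and carries a methyl group and the formal positive charge. C8 carries a methyl group and one hydrogen. C9 is a bare methylene end with the formal negative charge. The two alkenes are `CO[CH:2]=[CH2:3]` in the methoxy member and `C[Se][CH:2]=[CH2:3]` in the methylseleno member. C3 is a bare methylene end in both. C2 carries the group that varies: an oxygen with a methyl group in one, a selenium with a methyl group in the other.

I write the two reactions out. The methoxy member is `C/[N+:4]([CH2-:9])=[CH:8]/C.CO[CH:2]=[CH2:3]>>CO[C@H:2]1[C@H:8](C)[N:4](C)[CH2:9][CH2:3]1` and the methylseleno member is `C/[N+:4]([CH2-:9])=[CH:8]/C.C[Se][CH:2]=[CH2:3]>>C[Se][C@@H:2]1[C@@H:8](C)[N:4](C)[CH2:9][CH2:3]1`. Two bonds form, C8-C2 and C9-C3. C8-N4 drops to a single bond, and so does C2-C3. The product is a ring of five atoms. The change therefore sits directly on an atom that takes on a new bond.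

What would that change do? The forecaster reasoned that this dipole would be electron-rich at both ends and would want an alkene with a low empty pi orbital. The oxygen lone pair should overlap well with the carbon pi system and push that empty orbital up. The selenium lone pairs should overlap poorly with carbon and donate much less. The antibonding orbital of the carbon-selenium bond should pull the empty orbital down. The forecaster concluded that the methylseleno member should have the lower barrier. The forecaster guessed a definite size for that gap.

Unless something else is named, barriers are counted from the separated molecules and given in electronic energy, in the gas phase, at ωB97M-V/def2-TZVP//B3LYP-D3(BJ)/def2-SVP. On the order of the two members, the blind forecast that the methylseleno member would have the lower barrier holds: the barrier in electronic energy above the separated molecules at ωB97M-V/def2-TZVP//B3LYP-D3(BJ)/def2-SVP in the gas phase for the methoxy member, 4.6 kcal/mol, is higher than that for the methylseleno member, -1.3 kcal/mol. On the size of the gap, the blind forecast of 3.0 kcal/mol for the gap by which the methylseleno member would lie below the other, both barriers taken in electronic energy above the separated molecules at ωB97M-V/def2-TZVP//B3LYP-D3(BJ)/def2-SVP in the gas phase, came out 2.9 kcal/mol too small. In the calculation, the barrier in electronic energy above the separated molecules at ωB97M-V/def2-TZVP//B3LYP-D3(BJ)/def2-SVP in the gas phase of the methylseleno member lies 5.9 kcal/mol below that of the methoxy member.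

Now I look at the transition states. Each member has an endo one, with the reacting atoms in a ring of five atoms. Bond orders are Wiberg bond orders in the IAO basis and charges are IAO charges, at B3LYP-D3(BJ)/def2-SVP. The transition state is early in both members.

C2 carries the changed group. The bond I ask about now is C8-C2. C8-C2 at the transition state of the methylseleno member, 2.54 Å, is longer than that bond at the transition state of the methoxy member, 2.44 Å. Then C9-C3, at the other end of the alkene. C9-C3 at the transition state of the methoxy member, 2.41 Å, is shorter than that bond at the transition state of the methylseleno member, 2.45 Å. How do the two bonds stand within each member? At the transition state of the methoxy member, C9-C3 and C8-C2 are about equally far along, and at the transition state of the methylseleno member, C9-C3 and C8-C2 are about equally far along.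

I move on to the charges, and I take C2 again. The charge on C2 at the transition state of the methoxy member, 0.02 e, is more positive than that at the transition state of the methylseleno member, -0.31 e. I go across the alkene to C3. The charge on C3 at the transition state of the methoxy member, -0.37 e, is more negative than that at the transition state of the methylseleno member, -0.30 e. On the dipole, I check C8. The charge on C8 at the transition state of the methylseleno member, -0.12 e, is more positive than that at the transition state of the methoxy member, -0.15 e. Its partner end, C9, shows -0.28 e on C9 at the transition state of the methoxy member, and -0.30 e on C9 at the transition state of the methylseleno member.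

Where does each step end? The reaction energy in electronic energy between the separate, relaxed molecules of the two sides at ωB97M-V/def2-TZVP//B3LYP-D3(BJ)/def2-SVP in the gas phase for the methylseleno member, -71.7 kcal/mol, is lower than that for the methoxy member, -68.4 kcal/mol.

I take one more look at the pair of barriers. The barrier in electronic energy above the separated molecules at B3LYP-D3(BJ)/def2-SVP in the gas phase for the methoxy member, 0.9 kcal/mol, is higher than that for the methylseleno member, -4.5 kcal/mol.

And the C8-C2 distance at the transition state beside the barrier?

In this pair the lower barrier in electronic energy above the separated molecules at ωB97M-V/def2-TZVP//B3LYP-D3(BJ)/def2-SVP in the gas phase goes with the longer C8-C2 distance at the transition state.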